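Two bonds have to form in `COC(=O)C[N+:1](=[CH2:5])[O-:2].O=[N+]([O-])/[CH:4]=[CH:9]/C(F)(F)F>>COC(=O)C[N:1]1[CH2:5][C@H:4]([N+](=O)[O-])[C@@H:9](C(F)(F)F)[O:2]1`: C5-C4 and O2-C9. C5-N1 drops to a single bond, and C4-C9 drops to a single bond. Take nothing on trust and read the drawing atom by atom. In the nitrone on the left, N1 carries the formal positive charge and O2 the formal negative charge, and C5 is a methylene end double-bonded to N1. A methylene group links N1 to the ester group. In the alkene, C4 bears the nitro group and C9 bears the trifluoromethyl group. On the right, N1, C5, C4, C9 and O2 make up a ring of five atoms. N1 and O2 stand bonded to each other in that ring, and the formal charges on N1 and O2 are gone. C4 and C9 each keep one hydrogen and are stereocentres as drawn. The ester group, the nitro group and the trifluoromethyl group are drawn alike on both sides.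

The step drawn here, read from left to right, is a 1,3-dipolar cycloaddition of a nitrone to an alkene. The transition state is the exo one, with the nitro group as the reference group, and the reacting atoms in it form a ring of five atoms.

A sceptic wants the terms of any number settled in advance, so here they are. The level is B3LYP-D3(BJ)/def2-SVP in the gas phase, the energies are given in electronic energy and a barrier is counted from the complex of the two partners, unless something else is named. And what does a bond order mean in this text? The bond orders are of Wiberg's kind, in the IAO basis.

How long are C5-C4 and O2-C9 partway through the stretch, and what bond orders do they carry? 49% of the way along the stretch of the path in which the bonds change, the electronic energy at B3LYP-D3(BJ)/def2-SVP in the gas phase lies 7.1 kcal/mol above the complex of the two partners; C5-C4 measures 2.28 Å (bond order 0.30), O2-C9 measures 1.98 Å (0.39). Where does the transition state lie? The transition state comes at 53% of the stretch of the path in which the bonds change. How high does the energy stand there? The computed climb is a barrier of 7.3 kcal/mol in electronic energy above the complex of the two partners at B3LYP-D3(BJ)/def2-SVP in the gas phase. Beside it stands a barrier of 9.6 kcal/mol in electronic energy above the complex of the two partners at ωB97M-V/def2-TZVP//B3LYP-D3(BJ)/def2-SVP in the gas phase. Is this transition state early or late? Early or late is judged here by the bond orders: on average the two forming bonds have come 38% of their way at the transition state (early under 40%, late over 60%), which makes it early; the place on the way, in per cent of the stretch, is a second measure. Along the path the bonds change in one stage.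

What do C5-C4 and O2-C9 measure close to the far end of the stretch, and what bond orders do they carry there? 96% of the way along the stretch of the path in which the bonds change, the electronic energy at B3LYP-D3(BJ)/def2-SVP in the gas phase lies 16.8 kcal/mol below the complex of the two partners; C5-C4 measures 1.67 Å (bond order 0.88), O2-C9 measures 1.52 Å (0.89). Yet the point at 96% of that stretch is not the path's end: its energy stands 8.6 kcal/mol above the minimum at the product end of the path. The calculation gives a reaction energy that comes to -25.4 kcal/mol in electronic energy between the minima at the two ends of the path at B3LYP-D3(BJ)/def2-SVP in the gas phase.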